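`C=[C:2]1[CH-:5][C@:8]2(N)[CH2:9][C@:1]2(O)[N@H+:3]1C`

Two bonds have to break and none has to be made: C8-C9 breaks and N3-C1 breaks. The starting structure is `C=[C:2]1[CH-:5][C@:8]2(N)[CH2:9][C@:1]2(O)[N@H+:3]1C`, and what comes out of the step is `C=[C:2](/[CH:5]=[C:8](/N)[C:1](O)=[CH2:9])[NH:3]C`.

What do the drawings show? In the starting structure C1, C8 and C9 make up a three-membered ring, and it shares the edge between C1 and C8 with a five-membered ring that holds N3, C2 and C5 as well. N3 carries a formal positive charge, a hydrogen and a methyl group. C5 carries a formal negative charge. C8 bears an amino group and C1 a hydroxyl group. The product is an open chain with no formal charges.

What happens to the neighbouring bonds as drawn? C8-C5 rises to a double bond, and C1-C9 rises to a double bond. N3 stays attached to C2 and keeps its methyl group. At the transition state the reacting atoms form a ring of six atoms.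

That leaves these questions. Where on the path does the transition state lie? How high is it? Do the two breaking bonds go together or one after the other?

Two conventions are needed for what comes next. For the energies, unless something else is named, an energy here is an electronic energy at B3LYP-D3(BJ)/def2-SVP in the gas phase, and a barrier is counted from the minimum at the reactant end of the path. For the bonds, by bond order is meant the Wiberg bond order in the IAO basis, by charge the IAO charge.

Where is the top of the path, and how do the three-membered ring and the bond from nitrogen to C1 look there? In the calculation, at 24% of the stretch of the path in which the bonds change the electronic energy at B3LYP-D3(BJ)/def2-SVP in the gas phase is 10.9 kcal/mol above the minimum at the reactant end of the path, with C8-C9 at 1.96 Å (bond order 0.54), N3-C1 at 1.57 Å (0.78).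

How high is the climb? The path itself has a 10.9 kcal/mol barrier in electronic energy above the minimum at the reactant end of the path at B3LYP-D3(BJ)/def2-SVP in the gas phase. A single-point energy on the same geometries yields a 13.4 kcal/mol barrier in electronic energy above the minimum at the reactant end of the path at ωB97M-V/def2-TZVP//B3LYP-D3(BJ)/def2-SVP in the gas phase.

What is there to look at beyond the top? The same two distances and their bond orders, now on the product side, and the energy that goes with them. Computed there, at 77% of the stretch of the path in which the bonds change the electronic energy at B3LYP-D3(BJ)/def2-SVP in the gas phase is 20.0 kcal/mol below the minimum at the reactant end of the path, with C8-C9 at 2.36 Å (bond order 0.03), N3-C1 at 2.04 Å (0.20).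

Which of the two breaking bonds goes first? On this the calculation finds that along the path C8-C9 changes before N3-C1.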